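The problem as it is set: `C[N:3](C)/[N:5]=[C:4](/N)[C:8](=O)O>>C[N:3](C)[C:8](=O)O.N[C:4]#[N:5]`. How high is the barrier, and how long are N3-C8, C8-C4 and N3-N5 at the transition state? The answer is wanted in the following convention. Bond orders (Wiberg, IAO basis) and IAO charges are ours, at B3LYP-D3(BJ)/def2-SVP on the geometries of the RGD1 data set. The saddle point and the energies are that set's own: electronic energies at B3LYP-D3/TZVP in the gas phase, each side as the set optimised it, each molecule on its own. The set assigned the saddle point to this reaction with a trained classifier, and it reports no path followed from it at a DFT level.

I read the structures. In the reactant N3 carries two methyl groups and is bonded to N5. N5 is double-bonded to C4. C4 carries an amino group and the carboxyl carbon C8. In the products C8 sits on N3, and C4 and N5 belong to a separate molecule. So N3-C8 forms, C8-C4 breaks and N3-N5 breaks. The reacting atoms N3, N5, C4 and C8 form a ring of four atoms at the transition state.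

How high should the barrier be? The forecaster reasoned that a small ring in which two sigma bonds break should cost a great deal. It thought that the weak nitrogen-nitrogen bond would ease this, and that the lone pair on N3 could attack the carboxyl carbon as in an acyl shift. It also expected the amino group on C4 to help the developing nitrile. Against that, the forecaster argued that the lone pair on N3 would have to turn out of conjugation.

For the geometry, the forecaster expected the weak N3-N5 bond to be considerably stretched. It pictured N3-C8 as partly formed, and it expected a contact longer than an amide bond.

I commit to the energies. The calculation gives a barrier of 48.2 kcal/mol above the reactant. The blind forecast of 65.0 kcal/mol for the barrier was 16.8 kcal/mol too high. Beside it stands a reaction energy that comes to -24.5 kcal/mol. For the way back I note a 72.7 kcal/mol reverse barrier above the separate products.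

Now the distances. The optimised saddle point has 1.55 Å for N3-C8 and 1.77 Å for C8-C4 and 2.11 Å for N3-N5 at the transition state. On the new bond: the forecast of 1.75 Å for N3-C8 was 0.20 Å too long. The forecast of 2.00 Å for N3-N5 was 0.11 Å too short, which counts as a hit.

How far has each bond come? In shares: N3-C8 stands at 68% of its change in bond order, C8-C4 stands at 41% of its change in bond order, and N3-N5 stands at 62% of its change in bond order. The transition state is central.

Answer: a barrier of 48.2 kcal/mol above the reactant at B3LYP-D3/TZVP; N3-C8 at 1.55 Å and C8-C4 at 1.77 Å and N3-N5 at 2.11 Å at the transition state.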